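`O=C1CC[N+:5](=[CH2:9])[N-:2]1.C/[CH:1]=[CH:7]/CO>>C[C@@H:1]1[CH2:9][N:5]2CCC(=O)[N:2]2[C@H:7]1CO`

`O=C1CC[N+:5](=[CH2:9])[N-:2]1.C/[CH:1]=[CH:7]/C>>C[C@@H:1]1[CH2:9][N:5]2CCC(=O)[N:2]2[C@H:7]1C`

Each of the two reactions drawn here, read from left to right, is a 1,3-dipolar cycloaddition of an azomethine imine to an alkene.

Start with what stays the same. The hydroxymethyl member and the methyl member use one and the same dipole: a five-membered ring with two neighbouring nitrogens, a carbonyl group and two ring methylene groups, carrying a methylene end outside the ring. N5 bears the positive charge and is double-bonded to that outer carbon, C9. N2 bears the negative charge and sits next to the carbonyl carbon. Each alkene partner is drawn trans, with a methyl group on C1. Two bonds form in each reaction: C9-C1 joins the methylene end of the dipole to one alkene carbon, and N2-C7 joins the anionic nitrogen to the other. No drawn bond breaks outright: C9-N5 drops to a single bond, and C1-C7 drops to a single bond. The one change is the group on C7, a hydroxymethyl group in the hydroxymethyl member and a methyl group in the methyl member. It stands directly on an atom that gains a bond. Each product is a neutral bicycle of two five-membered rings that share the nitrogen-nitrogen bond, and it still carries the carbonyl group.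

Every barrier below is an electronic energy in the gas phase; both levels use one set of geometries, optimised at B3LYP-D3(BJ)/def2-SVP; either member's barrier starts from the separated molecules; no lower barrier is named where the two lie within 1.0 kcal/mol.

The hydroxymethyl member comes to a barrier of 7.4 kcal/mol at M06-2X/def2-TZVP, the methyl member to one of 12.2 kcal/mol; the hydroxymethyl member's is the lower by 4.8 kcal/mol.

At ωB97M-V/def2-TZVP one finds a barrier of 6.3 kcal/mol for the hydroxymethyl member and of 11.1 kcal/mol for the methyl member; the hydroxymethyl member's is the lower by 4.8 kcal/mol.

Set against M06-2X/def2-TZVP, ωB97M-V/def2-TZVP moves the hydroxymethyl member's barrier by -1.1 kcal/mol and the methyl member's by -1.1 kcal/mol: taken as the methyl member's barrier less the hydroxymethyl member's, the gap is +4.8 kcal/mol before the change and after, the same to the tenth.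

Across 262 counted pairs of 305 reactions in this class, the sizes of the moves have these medians: 0.7 kcal/mol for a barrier, 0.2 kcal/mol for a gap; for eight of ten gaps the move is 0.4 kcal/mol or less; of the 208 pairs whose gap is called at M06-2X/def2-TZVP, the order at ωB97M-V/def2-TZVP is the same in 200, the reverse in none and too close to call in 8; this pair is among those counted.

Where a further pair of the class comes in, the gap at M06-2X/def2-TZVP stands for the gap at ωB97M-V/def2-TZVP, give or take 0.4 kcal/mol in eight cases of ten; the barriers themselves move at least twice as far: 0.7 kcal/mol in the median against 0.2 kcal/mol; what is counted is what the change of level does to a pair's gap, not the error of either level.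

Here the gap moves by 0.0 kcal/mol, which is within the allowance of 0.4 kcal/mol; the pair's order holds: the hydroxymethyl member has the lower barrier at M06-2X/def2-TZVP and at ωB97M-V/def2-TZVP.

How often such an estimate holds was counted on some computed cases of the class; for further cases it may hold less often.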